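`C/[N:9]=[C:5](\c1ccc(Br)cc1)[O:6][c:8]1ccccc1`

The bond C8-N9 has to be made and the bond C8-O6 has to be broken in `C/[N:9]=[C:5](\c1ccc(Br)cc1)[O:6][c:8]1ccccc1>>C[N:9]([C:5](c1ccc(Br)cc1)=[O:6])[c:8]1ccccc1`: the phenyl ring, attached through its carbon C8, leaves O6 and takes up a place on N9. The starting molecule is an imidate, the phenyl ester of an imidic acid, and it carries no formal charge. Its carbon C5 has a double bond to N9 and a single bond to O6. The four reacting atoms form a chain in this molecule: C8 is bonded to O6, O6 to C5, and C5 to N9. None of the four carries a hydrogen atom. C5 bears a benzene ring as its third substituent, and that ring has a bromine atom para to C5. N9 bears a methyl group. The phenyl ring that holds C8 has no substituent apart from O6. In the same step C5-N9 drops to a single bond and O6-C5 rises to a double bond. The product is a tertiary amide, an isomer of the imidate: O6 is now a carbonyl oxygen bonded to C5 alone, C8 bears nitrogen in place of oxygen, and N9 bears three carbon substituents.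
Of this reaction's class 36 reactions are computed by us and summarised on a card (the numbers of one class's reactions, counted together); each is, as drawn, a Chapman rearrangement; these reactions all start from an aryl or pyridin-2-yl N-methylimidate, a phenyl acetimidate with an aryl or furyl group on nitrogen, or phenyl N-(3-methoxyphenyl)formimidate, with a second aromatic ring on the imidoyl carbon, on the ring that shifts or on nitrogen. The level is ωB97M-V/def2-TZVP//B3LYP-D3(BJ)/def2-SVP in the gas phase, the energies are electronic, and a barrier counts from the minimum at the reactant end of the path. 41.0 kcal/mol is the card's median barrier, and 39.4 kcal/mol to 44.5 kcal/mol holds eight of ten of its barriers. Estimating each member by the median of all the others gives a mean absolute error of 1.8 kcal/mol, and 53% of the members come out within two kcal/mol. Made without this reaction, the estimate is 41.2 kcal/mol. The calculation on this reaction itself puts the barrier at 40.7 kcal/mol. This reaction's barrier falls inside the span of eight of ten of the card's barriers. The estimate missed by 0.5 kcal/mol, too high; that is smaller than the card's mean error of 1.8 kcal/mol. At the saddle point, the card has C8-N9 between 1.81 Å and 1.89 Å in eight of ten reactions and estimates 1.84 Å; calculated: 1.82 Å; the card has C8-O6 between 1.69 Å and 1.79 Å in eight of ten reactions and estimates 1.71 Å; calculated: 1.69 Å.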